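`[Rh+2:2]<-1<-2<-3<-4([O:3]C(=[O:1])C(C)(C)C)(<-[c]5(C)[c]1(C)[c-]2([c]3([c]54C)C)C)<-[n:6]1c(-c2[cH:5]c(OC)cc(OC)c2)c(ccc1)NCc1ccc(Cl)cc1`

How high is the barrier when rhodium takes the aryl carbon C5? We turn to the drawing: `[Rh+2:2]<-1<-2<-3<-4([O:3]C(=[O:1])C(C)(C)C)(<-[c]5(C)[c]1(C)[c-]2([c]3([c]54C)C)C)<-[n:6]1c(-c2[cH:5]c(OC)cc(OC)c2)c(ccc1)NCc1ccc(Cl)cc1>>[Rh+2:2]<-1<-2<-3<-45(<-[O:3]=C(C(C)(C)C)[OH:1])(<-[c]6([c]1(C)[c]2(C)[c]4(C)[c-]36C)C)<-[n:6]1cccc(NCc2ccc(cc2)Cl)c1-c1cc(OC)cc(OC)[c:5]51`

The change drawn is a metalation of an aromatic carbon by rhodium, with the proton passed to a bound carboxylate. As drawn, Rh2-C5 and H5-O1 form, and C5-H5 breaks. Energies and coordinates come from OrbMol v2 (a neural network potential). In the starting complex Rh2 holds pentamethylcyclopentadienyl and pivalate. N6 of the pyridine also sits on Rh2, the aryl ring with its two methoxy groups hangs on the neighbouring ring carbon, and a benzylamino group sits next to that. At the start C5 is within reach of Rh2, a contact that is not drawn. The system is a cation with one charge, taken without a counterion. In the end form, Rh2, N6, two ring carbons and C5 make a five-membered ring, and pivalic acid sits on Rh2 through O3.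

The forecaster saw the structures, the kind of step and a remark on the starting form, and no number. It reasoned that the cationic metal already held its methylated ring, N6 and a singly bound pivalate, and that the weak contact to C5 filled the last site, so much of the cost of bringing in the arene had been paid and the barrier should be modest. It took the methoxy groups to enrich the aryl ring, with the oxygen beside C5 feeding that carbon and inviting the electrophilic metal, while O1 of a fairly strong internal base stood well placed to take H5. Against this it weighed the crowded metal, the neighbouring methoxy group and the twist enforced by the benzylamino group, which all resisted the flattening the new metal ring needed. At the saddle point it pictured the metal and the basic oxygen sharing the proton transfer fairly evenly, with Rh2-C5 nearly formed and C5-H5 well stretched. At the end it set the strong rhodium-aryl bond and the chelate against the lost carboxylate-metal bond and the broken carbon-hydrogen bond, and it looked for a slight net gain.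

OrbMol v2 approximates ωB97M-V/def2-TZVPD, and a small network trained at this level on like steps corrected the electronic energies. Now we read the calculation. Values are gas-phase electronic energy, counted from the first minimum. We find a saddle point 7.6 kcal/mol above the start. A single initial conformer stands behind the barrier. The barrier is counted from the form with one free carboxylate arm, not from the chelate. The guess for the barrier, 10.0 kcal/mol, proved 2.4 kcal/mol too high. Counted from the start, the final form is 1.5 kcal/mol lower, and we count 9.1 kcal/mol for the reverse step. On the end minus the start the forecaster named -3.0 kcal/mol, which is 1.5 kcal/mol too low. Zero-point energy is left out of the electronic energies.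

On the board we follow the atoms. At the saddle point Rh2-C5 comes to 2.16 Å; it is 2.42 Å in the first minimum and 2.05 Å in the second minimum. On Rh2-C5 at the saddle point the forecaster offered 2.19 Å, which is 0.03 Å too long. In the first minimum C5-H5 is 1.09 Å, at the saddle point 1.35 Å. The guess of 1.35 Å for C5-H5 in the transition structure met the computed value. H5-O1 runs from 1.27 Å in the transition structure to 0.99 Å in the second minimum. The angle C5-H5-O1 is 175° in the transition state. In the first minimum Rh2-O3 is 2.06 Å, at the saddle point 2.10 Å, in the second minimum 2.16 Å. The angle O3-Rh2-C5 measures 96° at the saddle point. At the transition state the angle N6-Rh2-C5 is 77°, in the second minimum 78°. The other steps of the cycle were not computed.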